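Ethoxy member: `C[C:2]#[N+:7][CH2-:8].CCO[C:9](C)=[CH2:3]>>CCO[C@@:9]1(C)[C:2](C)=[N:7][CH2:8][CH2:3]1`

Acetyl member: `C[C:2]#[N+:7][CH2-:8].CC(=O)[C:9](C)=[CH2:3]>>CC(=O)[C@@:9]1(C)[C:2](C)=[N:7][CH2:8][CH2:3]1`

Taken from left to right as drawn, each of the two reactions is a 1,3-dipolar cycloaddition of a nitrile ylide to an alkene.

One group is all that differs between the two drawings: on C9 the ethoxy member has an ethoxy group where the acetyl member has an acetyl group. Each left-hand side holds two molecules. One is the same nitrile ylide in both members, with a methyl group on C2, a triple bond from C2 to N7, a positive formal charge on N7 and a negatively charged methylene end at C8. The other is an alkene whose double bond runs from C9 to the terminal methylene C3. Each right-hand side holds one uncharged molecule with a five-membered ring of C9, C2, N7, C8 and C3. Reading across, for both members: C2-C9 forms, C8-C3 forms, and C9-C3 drops to a single bond. The triple bond between C2 and N7 is gone, with a double bond between those atoms on the right, and the formal charges on N7 and C8 are gone too. The changed group sits directly on C9, an atom whose bonds change, on both sides. In the ethoxy member its oxygen is bonded to C9; in the acetyl member its carbonyl carbon is.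

The four reaction energies are computed at B3LYP-D3(BJ)/def2-SVP for the gas phase; a difference of 1.0 kcal/mol or less is too close to call; above that, the lower reaction energy is the more negative or less positive one; one definition serves both members: right-hand side less left-hand side, taken between the separate, relaxed molecules of the two sides; reactants and products keep the structures optimised at B3LYP-D3(BJ)/def2-SVP, where their harmonic frequencies are computed as well; free energy is meant at 298.15 K, with each molecule as an ideal gas at 1 atm; where two molecules become one, the free motion of two is traded for vibration in one, and the entropy so lost puts the reaction energy in free energy above the electronic one.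

The ethoxy member has a reaction energy of -65.2 kcal/mol in electronic energy, the acetyl member one of -68.4 kcal/mol, so that the acetyl member lies 3.2 kcal/mol lower.

In free energy the reaction energy of the ethoxy member is -45.8 kcal/mol and that of the acetyl member -48.8 kcal/mol: a difference of 3.0 kcal/mol, and the acetyl member lies lower.

The difference, the acetyl member's reaction energy less the ethoxy member's, is itself a reaction energy: that of a formal exchange, the acetyl member's reaction run forwards and the ethoxy member's run backwards.

On going from electronic energy to free energy the reaction energy of the ethoxy member shifts by +19.4 kcal/mol, the one of the acetyl member by +19.6 kcal/mol: the difference goes from -3.2 kcal/mol to -3.0 kcal/mol, a change of 0.2 kcal/mol.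

In this class, where 328 pairs of 315 reactions are counted, the median sizes are 19.5 kcal/mol for the shift of a reaction energy and 0.5 kcal/mol for the change of a difference; in eight pairs out of ten the change stays at 0.9 kcal/mol or less; 225 pairs can be ranked in electronic energy, and in free energy the ranking is unchanged in 198, reversed in none and lost, as too close, in 27; this pair was itself counted for the class.

For a pair of the class that was not counted, carry the difference in electronic energy over unchanged; eight times out of ten the difference in free energy lies within 0.9 kcal/mol of that; the lower member stays the lower in 198 of 225 pairs that can be ranked; a difference changes by 0.5 kcal/mol in the median, a reaction energy on its own shifts by 19.5 kcal/mol: at least twice as much; the 0.9 kcal/mol reflects how the differences scatter, not how accurate the harmonic treatment is.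

For this pair the rule is off by 0.2 kcal/mol, a miss within the 0.9 kcal/mol that covers eight pairs in ten; the acetyl member stays the lower member, in electronic energy and in free energy.

How often such an estimate holds was counted on some computed cases of the class; for further cases it may hold less often.

The electronic reaction energies are better taken from ωB97M-V/def2-TZVP, which on the same geometries gives -72.4 kcal/mol for the ethoxy member and -75.5 kcal/mol for the acetyl member.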